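Let us begin with what the forecaster could see, and what not. It had the drawn structures, the bonds that change, the level of theory, the medium and the question. It had no number from the calculation. You are in its seat now, so look at the board with the same eyes.

The step on the board is `[CH:1]#[N+:4][O-:8].O=C1C=CC(=O)[CH:2]=[C:9]1Br>>O=C1C=CC(=O)[C@@H:2]2[O:8][N:4]=[CH:1][C@:9]12Br`. The step drawn here, read from left to right, is a 1,3-dipolar cycloaddition of a nitrile oxide to an alkene. Partner A is `[CH:1]#[N+:4][O-:8]`, which bears C1, N4 and O8, and partner B is `O=C1C=CC(=O)[C:9](Br)=[CH:2]1`, which bears C2 and C9.

Read the labels off the drawing before anything else. C1 carries one hydrogen and is joined to N4, drawn triple on the left and double on the right. N4 carries a formal positive charge and O8 a formal negative charge on the left. On the other side, C9 carries the bromine and C2 carries a hydrogen. Both sit in a six-membered ring, and each has a carbonyl carbon as its neighbour. C1 joins C9 and O8 joins C2, so two bonds form and a new five-membered ring closes onto the six-membered one. C9-C2 drops to a single bond. On the right, C9 holds the bromine, C1, C2 and a carbonyl carbon.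

What would you predict from that alone? The forecaster reasoned that a double bond between two carbonyl groups was a very good partner for this dipole. It expected the carbon end of partner A to lead at C9, with the oxygen end trailing at C2. The forecaster reasoned that the bromine on C9 would stretch the oxygen contact further. The forecaster judged that the same bromine would cost part of the advantage of so good a partner. It then guessed a figure for the barrier and one for each forming bond. The forecaster concluded that both forming bonds would stay stretched beyond their final lengths, with partner A only partly bent, and that the transition state would be early.

Now open the calculation. What kind of path does it trace? The path runs in one stage.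

Take the geometry of the saddle point next. The optimised structure has C1-C9 at 2.10 Å at the transition state, and the forecast of 2.20 Å for C1-C9 turned out 0.10 Å too long, which counts as a hit. The other new bond appears as O8-C2 at 2.27 Å, and the forecast of 2.45 Å for O8-C2 turned out 0.18 Å too long. For scale, set beside those C1-C9 at 1.50 Å at the product end of the path and O8-C2 at 1.44 Å.

How far have the bonds come? Lengths are one measure and bond orders are another, and here bond orders are Wiberg bond orders in the IAO basis and charges are IAO charges, at B3LYP-D3(BJ)/def2-SVP. The saddle point has C1-C9 with a bond order of 0.35 at the transition state and O8-C2 with a bond order of 0.25. The bonds already present in the partners belong on the same page, with C1-N4 with a bond order of 2.12, C9-C2 with a bond order of 1.48 and N4-O8 with a bond order of 1.43. Expressed as progress, C1-C9 stands at 35% of its change in bond order, and O8-C2 stands at 26% of its change in bond order. The two forming bonds have made 30% of their change in bond order on average. The blind forecast that the transition state would be early holds: the transition state is early.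

What about charge on the four atoms that meet? For C1 you read a charge of -0.18 e on C1 at the reactant end of the path and a charge of -0.10 e on C1 at the transition state. For O8 you read a charge of -0.35 e on O8 at the reactant end of the path and a charge of -0.26 e on O8 at the transition state. On the ring, C9 shows a charge of -0.09 e on C9 at the reactant end of the path and a charge of -0.11 e on C9 at the transition state, and C2 shows a charge of -0.16 e on C2 at the reactant end of the path and a charge of -0.14 e on C2 at the transition state. Counted by whole molecules, partner A has given up 0.07 e of charge at the transition state, and partner B has taken up 0.07 e of charge at the transition state. Turn to the frontier orbitals of the two partners for the matching picture. The gap from the HOMO of partner B to the LUMO of partner A at B3LYP-D3(BJ)/def2-SVP, 8.1 eV, is larger than the gap from the HOMO of partner A to the LUMO of partner B at B3LYP-D3(BJ)/def2-SVP, 3.6 eV.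

That leaves the energies, and you need their convention on the board: unless something else is named, barriers are counted from the separated molecules and given in electronic energy, in the gas phase, at ωB97M-V/def2-TZVP//B3LYP-D3(BJ)/def2-SVP. What does it cost to bring the two partners into their saddle-point shapes? The electronic distortion energy of partner A at B3LYP-D3(BJ)/def2-SVP in the gas phase, 20.5 kcal/mol, is larger than that of partner B, 6.9 kcal/mol. Against those costs stands an electronic interaction energy of -17.9 kcal/mol between the two distorted partners at the transition state at B3LYP-D3(BJ)/def2-SVP in the gas phase. The 20.5 kcal/mol of electronic energy to distort partner A, the 6.9 kcal/mol of electronic energy to distort partner B and the electronic interaction energy of -17.9 kcal/mol between them add up to the barrier of 9.5 kcal/mol in electronic energy above the separated molecules at B3LYP-D3(BJ)/def2-SVP in the gas phase. Over the whole step, the calculation arrives at a reaction energy of -37.8 kcal/mol at ωB97M-V/def2-TZVP//B3LYP-D3(BJ)/def2-SVP in the gas phase, in electronic energy, between the separate, relaxed molecules of the two sides. The last number on the board is a 13.7 kcal/mol barrier at ωB97M-V/def2-TZVP//B3LYP-D3(BJ)/def2-SVP in the gas phase, in electronic energy, above the separated molecules. The blind forecast of 11.0 kcal/mol for the barrier in electronic energy above the separated molecules at ωB97M-V/def2-TZVP//B3LYP-D3(BJ)/def2-SVP in the gas phase turned out 2.7 kcal/mol too low.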